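I start with the bonds in `CC(=O)O[C:8]1=[CH:7][CH2:9][S:5][CH:6]=[CH:2]1>>CC(=O)O/[C:8]([CH:7]=[CH2:9])=[CH:2]/[CH:6]=[S:5]`. S5-C9 has to break, and no new bond forms between atoms that were apart. The ring as drawn has six atoms: C8, C7, C9, S5, C6 and C2. C8 carries the ester group, and it keeps it. No hydrogen changes its atom. Breaking S5-C9 opens the ring, so the chain runs C9, C7, C8, C2, C6 and ends in S5. Now the bonds along that chain. C9-C7 rises to a double bond. C7-C8 drops to a single bond. C8-C2 rises to a double bond. C2-C6 drops to a single bond. S5-C6 rises to a double bond. I commit to that reading.

The step drawn here, read from left to right, is a six-electron ring opening of a 2H-thiopyran, in which the bond from sulfur to the saturated ring carbon breaks, to an open-chain thiocarbonyl compound with a cis middle double bond.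

Now the energies. The saddle point and the minima on both sides were optimised at B3LYP-D3(BJ)/def2-SVP. Every other level here is a single point on those geometries. How high is the saddle point? What separates the ring from the open chain in energy? How far do these numbers differ from level to level?

Here the level is B3LYP-D3(BJ)/def2-SVP in the gas phase, energies are told in electronic energy and a barrier is measured from the reactant at its lowest located minimum, save where something else is named. The calculation gives a barrier of 22.1 kcal/mol in electronic energy above the reactant at its lowest located minimum at B3LYP-D3(BJ)/def2-SVP in the gas phase. For the two ends of the step I note a 13.0 kcal/mol reaction energy in electronic energy between the reactant and the product, each at its lowest located minimum at B3LYP-D3(BJ)/def2-SVP in the gas phase.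

I keep the structures and change the basis set, which brings me to B3LYP-D3(BJ)/6-31G(d). What comes out there? On those geometries I find a barrier of 21.3 kcal/mol in electronic energy above the reactant at its lowest located minimum at B3LYP-D3(BJ)/6-31G(d)//B3LYP-D3(BJ)/def2-SVP in the gas phase. Next comes an 11.7 kcal/mol reaction energy in electronic energy between the reactant and the product, each at its lowest located minimum at B3LYP-D3(BJ)/6-31G(d)//B3LYP-D3(BJ)/def2-SVP in the gas phase. Set against B3LYP-D3(BJ)/def2-SVP, B3LYP-D3(BJ)/6-31G(d)//B3LYP-D3(BJ)/def2-SVP moves the barrier, counted from the reactant at its lowest located minimum, by 0.8 kcal/mol: the two values count as about the same; both barriers are in electronic energy in the gas phase.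

I turn to the remaining level, PBE0-D3(BJ)/def2-TZVP. How high is the saddle point now? On the same geometries the calculation returns a barrier of 27.3 kcal/mol in electronic energy above the reactant at its lowest located minimum at PBE0-D3(BJ)/def2-TZVP//B3LYP-D3(BJ)/def2-SVP in the gas phase. For the two ends I write down an 18.3 kcal/mol reaction energy in electronic energy between the reactant and the product, each at its lowest located minimum at PBE0-D3(BJ)/def2-TZVP//B3LYP-D3(BJ)/def2-SVP in the gas phase. Set against B3LYP-D3(BJ)/def2-SVP, PBE0-D3(BJ)/def2-TZVP//B3LYP-D3(BJ)/def2-SVP raises the barrier, counted from the reactant at its lowest located minimum, by 5.2 kcal/mol; both barriers are in electronic energy in the gas phase.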